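`N#C/[CH:8]=[CH:7]/Cl.FC(F)(F)[C:4](=[O:6])[O:1][OH:3]>>N#C[C@@H:8]1[C@@H:7](Cl)[O:3]1.FC(F)(F)[C:4]([OH:6])=[O:1]`

`N#C/[CH:8]=[CH:7]/Cl.C[C:4](=[O:6])[O:1][OH:3]>>N#C[C@@H:8]1[C@@H:7](Cl)[O:3]1.C[C:4]([OH:6])=[O:1]`

The two reactions drawn here belong to one class: read from left to right, each is an epoxidation of an alkene by a peracid (the Prilezhaev reaction).

The trifluoromethyl member and the methyl member share the same alkene, which carries a chlorine atom on C7 and a cyano group on C8. Each also has a peracid with the same reacting atoms: C4 bears the carbonyl oxygen O6 and the peroxy oxygen O1, and O1 is joined to O3, which carries H3. In both members three bonds form and two break. C8-O3 and C7-O3 form on the alkene, H3-O6 forms on the peracid, and O3-O1 and O3-H3 break. C8-C7 drops to a single bond, O1-C4 rises to a double bond and C4-O6 drops to a single bond. The one group that is changed sits on C4: a trifluoromethyl group in the trifluoromethyl member, a methyl group in the methyl member. C4 itself gains and loses no bond; it stands next to O1, which loses O3, and next to O6, which gains H3. In both members the alkene becomes an epoxide, with the chlorine atom on C7 and the cyano group on C8. The peracid becomes a carboxylic acid with O1 as its carbonyl oxygen and the former H3 on O6: trifluoroacetic acid in the trifluoromethyl member, acetic acid in the methyl member.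

The energies in both media rest on the geometries optimised in the gas phase; the zero of both barriers is the separated molecules; a gap is called only where it is larger than 1.0 kcal/mol; all barriers here are electronic energies from one level, B3LYP-D3(BJ)/def2-SVP. In the gas phase the barrier is 17.2 kcal/mol for the trifluoromethyl member and 20.8 kcal/mol for the methyl member; between the two lies a gap of 3.6 kcal/mol, the trifluoromethyl member being the lower. For the trifluoromethyl member the barrier in a conductor-like polarizable continuum model of toluene is 16.1 kcal/mol, for the methyl member it is 21.0 kcal/mol, a gap of 4.9 kcal/mol with the trifluoromethyl member as the lower. With the change of medium the trifluoromethyl member's barrier moves by -1.1 kcal/mol and the methyl member's by +0.2 kcal/mol; the gap between the two, counted as the methyl member's barrier less the trifluoromethyl member's, changes from +3.6 kcal/mol to +4.9 kcal/mol, by 1.3 kcal/mol. Taking the counted pairs of the class together, 549 pairs of 402 reactions, the sizes of the moves have these medians: 0.8 kcal/mol for a barrier, 0.3 kcal/mol for a gap; for eight of ten gaps the move is 0.7 kcal/mol or less; among the 388 pairs with a called gap in the gas phase the order is the same in the conductor-like model of toluene for 357, the other way round for none and too close to call for 31; the count holds this pair too. For a further pair of this class, what the gap is in the gas phase serves as the estimate in the conductor-like model of toluene, and 0.7 kcal/mol is what eight of ten keep within; the barriers themselves move at least twice as far: 0.8 kcal/mol in the median against 0.3 kcal/mol; none of these numbers says how accurate the continuum model is. This pair's own move of the gap, 1.3 kcal/mol, lies beyond the 0.7 kcal/mol of eight in ten; the pair's order holds: the trifluoromethyl member has the lower barrier in the gas phase and in the conductor-like model of toluene.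

How often such an estimate holds was counted on some computed cases of the class; for further cases it may hold less often.

With the geometries unchanged, a better level, ωB97M-V/def2-TZVP, gives gas-phase barriers of 29.1 kcal/mol for the trifluoromethyl member and 34.2 kcal/mol for the methyl member.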